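`Cc1ccc(S[C:8]([O:7][CH2:9][CH:5]=[CH2:2])=[S:3])cc1`

S3-C2 has to be made and O7-C9 has to be broken, and `Cc1ccc(S[C:8]([O:7][CH2:9][CH:5]=[CH2:2])=[S:3])cc1>>Cc1ccc(S[C:8](=[O:7])[S:3][CH2:2][CH:5]=[CH2:9])cc1` shows where both sit. On the left stands the reactant, built round a central carbon, C8, with three neighbours: the doubly bonded sulfur S3, the oxygen O7 with an allyl chain on it, and a second sulfur with a para-tolyl ring on it. On the right stands the product, built round the same carbon C8, which now has a doubly bonded O7, a singly bonded S3 with the allyl chain on it, and the sulfur with the para-tolyl ring as before. The two sides contain the same atoms, so nothing is added or lost and the product is an isomer of the reactant.

The step drawn here, read from left to right, is a concerted [3,3] rearrangement of an O-allylic thiono compound to the S-allylic thiolo compound.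

Now follow the atoms of the allyl chain. In the reactant, C9 is the methylene carbon on O7, C5 is the middle carbon, and C2 is the terminal methylene, joined to C5 by the double bond. In the product, C2 is the methylene carbon on S3, C5 is still the middle carbon, and C9 is the terminal methylene. So the chain is joined to the rest of the molecule through its opposite end. The bonds between these atoms change as well. C8-O7 rises to a double bond, and S3-C8 drops to a single bond. C9-C5 rises to a double bond, and C5-C2 drops to a single bond.

Now the groups on the reacting atoms. C9 and C2 each carry two hydrogens, C5 carries one, and the chain has no other substituent. C8 carries the sulfur with the para-tolyl ring, whose methyl group stands para to that sulfur. In the drawing, this sulfur keeps both of its bonds from one side of the reaction to the other. At the saddle point, S3, C8, O7, C9, C5 and C2 form a ring of six atoms, and they lie roughly as in the boat form of cyclohexane, not as in its chair form.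

At B3LYP-D3(BJ)/def2-SVP in the gas phase: electronic energies, counted from the minimum at the reactant end of the path; a bond's progress is the share made of its change in Wiberg bond order between the path's two ends. The step has a barrier of 25.1 kcal/mol and a reaction energy of -14.1 kcal/mol. At the saddle point S3-C2 measures 2.59 Å (bond order 0.30) and O7-C9 measures 1.89 Å (bond order 0.43). There the two forming and breaking bonds have come 41% of their way on the mean; in its class, 205 steps computed alike, the median is 42% and eight of ten lie between 40% and 44%: this step lies at the lower edge of that span, within a point of its end. Of these steps the half with a reaction energy of -11.7 kcal/mol or under has its saddle points at a median of 41%, the other half at 43%: 2 points apart, the more downhill half the less far along, but step by step the tie is weak (a correlation of +0.47 between reaction energy and progress; under +0.50): in this class the two halves do not part clearly; this step is of the more downhill half. Three classes, computed alike and ordered by their median reaction energies, each with that median and, behind it, the median of how far the bonds have come at its saddle points: 372 steps of the kind a retro-Diels-Alder loss of carbon dioxide from the bicyclic adduct of a 2-pyrone and an alkyne: -53.4 kcal/mol, 39%; this step's own class, 205 steps: -11.7 kcal/mol, 42%; 709 steps of the kind an electrocyclic ring opening of a cyclobutenone to a vinylketene: -1.0 kcal/mol, 59%. Over the steps of this step's class the bond in S3-C2's place is the further along at the saddle point in 0 of every 100, the one in O7-C9's place in 77; in 23 the two are level or no call can be made; in this step O7-C9 is the further along. On a next step of this step's class allow for 2 points to either side of the class's median: eight of ten or more of its steps lie within that.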